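`N[C:9](C(=O)[N:1]=[CH2:5])=[CH2:7]`

A: One bond has to be made, C7-N1, and as drawn none has to be broken. The chain is `N[C:9](C(=O)[N:1]=[CH2:5])=[CH2:7]`. N1 carries the methylene C5 as a double bond and hangs on the carbonyl carbon. That carbonyl carbon is joined to C9, which bears the amino group and the terminal methylene C7.

B: So N1 and C7 are the two ends of a chain of four atoms. What closes?

A: A four-membered ring, `N[C:9]1=C([O-])[N+:1](=[CH2:5])[CH2:7]1`. In the drawing C9-C7 drops to a single bond. The ring double bond now lies between C9 and the former carbonyl carbon.

B: And the formal charges?

A: The oxygen is drawn as an oxide, negative. N1 is drawn positive, with four bonds, still doubly bonded to C5 outside the ring.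

B: Neutral chain in, charge-separated ring out. How high is the saddle point between them, and at which level were the structures found?

A: The convention comes before any number: barriers are counted from the minimum at the reactant end of the path; unless something else is named they are given in electronic energy, in the gas phase, at B3LYP-D3(BJ)/def2-SVP. The geometry's own level gives a 47.6 kcal/mol barrier in electronic energy above the minimum at the reactant end of the path at B3LYP-D3(BJ)/def2-SVP in the gas phase.

B: What do the other levels give on those same structures? Begin with the same level stripped of its dispersion term.

A: That single point yields a 47.3 kcal/mol barrier in electronic energy above the minimum at the reactant end of the path at B3LYP/def2-SVP//B3LYP-D3(BJ)/def2-SVP in the gas phase.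

B: Then the two levels with the triple-zeta basis set.

A: One of them returns a 53.0 kcal/mol barrier in electronic energy above the minimum at the reactant end of the path at M06-2X/def2-TZVP//B3LYP-D3(BJ)/def2-SVP in the gas phase. From the other comes a 53.7 kcal/mol barrier in electronic energy above the minimum at the reactant end of the path at ωB97M-V/def2-TZVP//B3LYP-D3(BJ)/def2-SVP in the gas phase.

B: Now the reaction energies, in the same sequence of levels.

A: For the geometry's own level the ring closure has a reaction energy in electronic energy between the minima at the two ends of the path at B3LYP-D3(BJ)/def2-SVP in the gas phase that comes to 30.6 kcal/mol. With the dispersion term left out the calculation finds a reaction energy in electronic energy between the minima at the two ends of the path at B3LYP/def2-SVP//B3LYP-D3(BJ)/def2-SVP in the gas phase that comes to 30.2 kcal/mol. The third level has a reaction energy in electronic energy between the minima at the two ends of the path at M06-2X/def2-TZVP//B3LYP-D3(BJ)/def2-SVP in the gas phase that comes to 33.7 kcal/mol. The fourth has a reaction energy in electronic energy between the minima at the two ends of the path at ωB97M-V/def2-TZVP//B3LYP-D3(BJ)/def2-SVP in the gas phase that comes to 35.9 kcal/mol.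

B: Back to the barrier. How does each level stand against the geometry's own?

A: On the dispersion term, at B3LYP-D3(BJ)/def2-SVP, in electronic energy, the D3(BJ) dispersion term moves the barrier, counted from the minimum at the reactant end of the path, by 0.2 kcal/mol, which counts as about the same. Next, going from B3LYP-D3(BJ)/def2-SVP to M06-2X/def2-TZVP//B3LYP-D3(BJ)/def2-SVP, in electronic energy in the gas phase, raises the barrier, counted from the minimum at the reactant end of the path, by 5.4 kcal/mol.

B: And the remaining level?

A: There, going from B3LYP-D3(BJ)/def2-SVP to ωB97M-V/def2-TZVP//B3LYP-D3(BJ)/def2-SVP, in electronic energy in the gas phase, raises the barrier, counted from the minimum at the reactant end of the path, by 6.1 kcal/mol.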